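What the forecaster could see was the pair of drawn structures, the list of bonds that change, and the method that was to be applied; what it could not see was any computed energy, length or bond order. The reactant is `C=[C:2]=[C:8](N)[C:9](C)(N)[OH:5]`. In it a terminal methylene end is cumulated through C2 onto C8. C8 bears an amino group and is joined to C9, a saturated carbon that carries a methyl group, a second amino group and the hydroxyl oxygen O5. The product is `C=[C:2]([OH:5])/[C:8](N)=[C:9](/C)N`, in which O5 stands on C2. Read off these drawings, C2-O5 forms and C9-O5 breaks. C8-C2 drops to a single bond and C8-C9 rises to a double bond. The four reacting atoms C2, C8, C9 and O5 close a ring of four atoms at the transition state, so the hydroxyl group passes from one end of a three-carbon unit to the other.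

The forecaster reasoned that the amino group on C9 would steady positive character growing there as the old carbon-oxygen bond stretches. It thought that the amino group on C8 could share in this, which is probably mistaken because a group on the middle carbon of an allyl unit cannot take up the charge by resonance, and it thought that C2 should accept the incoming oxygen readily. The forecaster argued that the four-membered arrangement would be a costly way for the oxygen to bridge both carbons, so that the barrier should stay considerable although the step was expected to release energy. It reasoned that the two amino groups should nevertheless keep the barrier under what an unsubstituted hydrocarbon frame would need. For the geometry, the forecaster pictured the oxygen roughly over the middle of the C8 bridge, so that both carbon-oxygen distances should be stretched. It expected the breaking bond to be the shorter of the two, and it guessed a central transition state.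

The geometry of the saddle point is taken up before the energy. For reference, the hydroxyl group starts with C9-O5 at 1.42 Å at the reactant end of the path. In the optimised saddle point the departing contact is found as C9-O5 at 1.94 Å at the transition state. On this distance, the forecast of 1.95 Å for C9-O5 is 0.01 Å longer than the calculated value and counts as a hit. The new contact appears as C2-O5 at 1.80 Å, and it ends as C2-O5 at 1.38 Å at the product end of the path. The blind forecast of 2.05 Å for C2-O5 at the transition state is 0.25 Å longer than the calculated value. The guess that the breaking bond would be the shorter of the two does not hold.

How far the bonds have changed is a question of bond orders, for which a convention is needed: charges are IAO charges and bond orders are Wiberg bond orders in the IAO basis, at B3LYP-D3(BJ)/def2-SVP. By that count, C2-O5 has covered 48% of the way to its product bond order at the transition state, and C9-O5 has covered 56% of the way to its product bond order. The carbon frame between them shows a bond order of 1.56 for C8-C2 and a bond order of 1.03 for C8-C9. Over the two carbon-oxygen bonds, on average the two forming and breaking bonds stand at 52% of their change in bond order. As to where the saddle point lies along the path, the blind forecast that the transition state would be central holds: the transition state is central.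

There remains the height of the saddle point. For the energies, the level is ωB97M-V/def2-TZVP//B3LYP-D3(BJ)/def2-SVP in the gas phase and the energies are given in electronic energy, unless something else is named; a barrier is counted from the minimum at the reactant end of the path. The two minima are separated by a -11.7 kcal/mol reaction energy in electronic energy between the minima at the two ends of the path at ωB97M-V/def2-TZVP//B3LYP-D3(BJ)/def2-SVP in the gas phase. The migration of the hydroxyl group through the ring of four atoms comes out with a 61.4 kcal/mol barrier in electronic energy above the minimum at the reactant end of the path at ωB97M-V/def2-TZVP//B3LYP-D3(BJ)/def2-SVP in the gas phase. For this quantity, the blind forecast of 36.0 kcal/mol for the barrier in electronic energy above the minimum at the reactant end of the path at ωB97M-V/def2-TZVP//B3LYP-D3(BJ)/def2-SVP in the gas phase lies 25.4 kcal/mol under the calculated value.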